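`O=[C:3]1[O:8][CH2:9][C@@H:7]1Cl`

Both reactions start from a four-membered ring that holds one oxygen atom and a carbonyl carbon, and both end in carbon dioxide and an alkene. The bonds that change carry the same labels in both: C7-C3 breaks, C9-O8 breaks, and in the same step C7-C9 rises to a double bond and O8-C3 rises to a double bond. For the chloro member the step is `O=[C:3]1[O:8][CH2:9][C@@H:7]1Cl>>O=[C:3]=[O:8].Cl[CH:7]=[CH2:9]`, and for the 2-pyridyl member it is `O=[C:3]1[O:8][CH2:9][C@H:7]1c1ccccn1>>O=[C:3]=[O:8].c1ccc([CH:7]=[CH2:9])nc1`.

What differs is one group on C7. That carbon holds a chloro group in `O=[C:3]1[O:8][CH2:9][C@@H:7]1Cl` and a 2-pyridyl group in `O=[C:3]1[O:8][CH2:9][C@H:7]1c1ccccn1`. The group sits directly on a reacting atom: C7-C3 breaks at this carbon, and C7-C9 gains double-bond character there. Does the exchange touch the barrier? Does it touch C7-C3, at the changed carbon, or C9-O8, one atom further off? Do the charges on the ring atoms move?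

How high is the barrier in each member? Barriers are counted from the reactant at its lowest located minimum; unless something else is named they are given in electronic energy, in the gas phase, at ωB97M-V/def2-TZVP//B3LYP-D3(BJ)/def2-SVP. In the calculation, going from the 2-pyridyl member to the chloro member raises the barrier in electronic energy above the reactant at its lowest located minimum at ωB97M-V/def2-TZVP//B3LYP-D3(BJ)/def2-SVP in the gas phase by 3.7 kcal/mol, from 41.2 kcal/mol to 44.9 kcal/mol.

Next come the saddle points of the two members. Charges are IAO charges and bond orders are Wiberg bond orders in the IAO basis, at B3LYP-D3(BJ)/def2-SVP. With the chloro group on C7, how far has C7-C3 come against C9-O8? At the transition state of the chloro member, C9-O8 is further along than C7-C3. Where on the path does each saddle point stand? The transition state is central in both members.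

How do the two members compare in the progress of the breaking bonds, in the charges on the ring atoms and in the evenness of the change? The two members are about the same in the mean share of their change in bond order that the two breaking bonds have made, the charge on C7, the charge on O8, the charge on C3 and the synchronicity, all at the transition state.

One ring atom is left: what charge does the methylene end carry, the carbon that gives up its bond to O8? The calculation has C9 with a charge of -0.05 e at the transition state of the chloro member, beside C9 with a charge of -0.03 e at the transition state of the 2-pyridyl member.

Where does each reaction end, once the carbon dioxide and the alkene stand apart? The reaction energy in electronic energy between the separate, relaxed molecules of the two sides at ωB97M-V/def2-TZVP//B3LYP-D3(BJ)/def2-SVP in the gas phase for the chloro member, -14.2 kcal/mol, is lower than that for the 2-pyridyl member, -11.4 kcal/mol.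

Another pair of barriers remains: the barrier in electronic energy above the reactant at its lowest located minimum at B3LYP-D3(BJ)/def2-SVP in the gas phase for the 2-pyridyl member, 36.6 kcal/mol, is lower than that for the chloro member, 41.3 kcal/mol.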